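Which bonds change in the step `C1CC12[CH:4]=[CH:5][CH:1]=[CH:7]2.C1CC1[CH:2]=[S:3]>>C1CC1[C@H:2]1[C@@H:4]2C3(CC3)[C@@H:7]([CH:1]=[CH:5]2)[S:3]1`, and what barrier does it have?

The ring of atoms in which the bonds change has six members at the saddle point: C4, C5, C1, C7, S3 and C2. As drawn, from left to right, this step is a hetero-Diels-Alder reaction of a diene with a thiocarbonyl compound.

The diene `[CH:5]1=[CH:4]C2([CH:7]=[CH:1]1)CC2` is a five-membered carbon ring with the double bonds C4-C5 and C1-C7 joined by the single bond C5-C1. Its fifth ring atom is a spiro carbon shared with a cyclopropane ring, and it is bonded to C4 and C7, each of which carries one hydrogen. The partner `[S:3]=[CH:2]C1CC1` has a double bond C2-S3, and C2 carries one hydrogen and a cyclopropyl group. C4-C2 forms and C7-S3 forms, the two new bonds of the step. C2-S3 drops to a single bond, C4-C5 drops to a single bond and C1-C7 drops to a single bond, while C5-C1 rises to a double bond. The transition state is endo, with cyclopropyl as the reference group. What is new in the product `[CH:5]1=[CH:1][C@H:7]2[S:3][C@@H:2](C3CC3)[C@@H:4]1C21CC1` is a two-atom bridge of C2 and S3 between C4 and C7.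

B3LYP-D3(BJ)/def2-SVP, gas phase, for energies, geometries and harmonic frequencies alike; in this class two molecules meet at the saddle point, and both barriers count from the separated molecules. No vibration is ever at rest; what all of them keep at absolute zero is the zero-point energy, and its change enters the barrier. For this step the calculation gives 3.6 kcal/mol in electronic energy and 4.8 kcal/mol with zero-point energy: its correction is +1.2 kcal/mol. A median correction of +1.4 kcal/mol comes from 148 counted steps of the class; the range +0.9 kcal/mol to +1.8 kcal/mol covers four of five; the step told here lies inside that range. The rule to carry over: electronic barrier plus 1.4 kcal/mol gives the barrier with zero-point energy, within 0.5 kcal/mol for at least four in five counted steps. Here: 3.6 kcal/mol plus 1.4 kcal/mol makes 5.0 kcal/mol, against 4.8 kcal/mol computed: 0.2 kcal/mol apart, inside the margin.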